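`C[C:2]([O:7][CH2:9][C:5](Oc1ccccc1)=[CH2:6])=[S:1]`

Look at S1-C6 and O7-C9, the bonds to be made and broken in `C[C:2]([O:7][CH2:9][C:5](Oc1ccccc1)=[CH2:6])=[S:1]>>C[C:2](=[O:7])[S:1][CH2:6][C:5](Oc1ccccc1)=[CH2:9]`. The step drawn here, read from left to right, is a [3,3] rearrangement of an O-allylic thiono compound to the S-allylic thiolo compound, drawn as one step. Which bond is which? S1-C6, between the sulfur S1 and the carbon C6, is new on the product side, and O7-C9, between the oxygen O7 and the carbon C9, is gone. What do you have on the left? C2 carries a methyl group, a double bond to S1 and a single bond to O7. O7 is joined to C9, a methylene carbon, and C9 is joined to C5. C5 bears a phenoxy group, bonded through that group's own oxygen, and a double bond to C6, a terminal methylene carbon. C6 and C9 each carry two hydrogens. And what do you have on the right? At C2, the bond C2-O7 rises to a double bond and S1-C2 drops to a single bond, and S1 now links C2 to C6. At C5, the bond C9-C5 rises to a double bond and C5-C6 drops to a single bond. C9 is now the terminal methylene carbon, and C6 is the methylene carbon between S1 and C5. The comparison is of electronic energies in the gas phase; the geometries come from B3LYP-D3(BJ)/def2-SVP and stay the same at both levels; each reaction energy is taken between the reactant and the product, each at its lowest located minimum. At B3LYP-D3(BJ)/def2-SVP this step's reaction energy is -13.2 kcal/mol; at B3LYP-D3(BJ)/def2-TZVP it is -14.8 kcal/mol: a shift of -1.6 kcal/mol. Over 367 counted steps of this class, the shift has its median at -2.3 kcal/mol; -2.7 kcal/mol to -1.8 kcal/mol holds eight of ten; among those counted, this step lies over that span. With a further step of this class in hand, take 2.3 kcal/mol off its reaction energy at B3LYP-D3(BJ)/def2-SVP to estimate the one at B3LYP-D3(BJ)/def2-TZVP; 0.5 kcal/mol is the margin, that span's farthest reach from its median; it is the shift's spread that the margin measures: how near either level comes to the true value is another matter. Worked on this step, -13.2 kcal/mol less 2.3 kcal/mol makes -15.5 kcal/mol; the value computed at B3LYP-D3(BJ)/def2-TZVP is -14.8 kcal/mol, 0.7 kcal/mol away, outside the margin; the rule aside, 1.6 kcal/mol separates the value at B3LYP-D3(BJ)/def2-SVP from the value at B3LYP-D3(BJ)/def2-TZVP.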